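How far can someone get with this step from the drawn structures alone, before any calculation has been done?

Let us follow a forecaster who tried exactly that. The forecaster could see the structures, the bonds that change, the level of theory, the medium and what was asked; it could see no number of the calculation. Write the step down first: `C[S:5]C.CC[S@+:9](C)[CH3:3]>>C[S+:5](C)[CH3:3].CC[S:9]C`. The step drawn here, read from left to right, is a bimolecular transfer of an alkyl group from an onium salt to a sulfide. Partner A is `C[S:5]C`, which bears S5, and partner B is `CC[S+:9](C)[CH3:3]`, which bears C3 and S9.

Now read the drawing with me, slowly. S5 carries two methyl groups and no formal charge. S9, on the left, carries three carbon groups: an ethyl, a methyl and the methyl carbon C3. The formal plus charge stands on S9. On the right, the plus charge stands on S5, which now holds three methyl groups, and S9 is left with its ethyl and its other methyl. So S5-C3 forms and C3-S9 breaks in the same step, and the total charge of the pair stays the same. Both sides of the arrow hold one neutral molecule and one cation. Notice that the drawing holds no distance and no energy; those are what the forecaster had to reason toward.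

What would a person make of this? The forecaster reasoned that the ethyl on S9 would make the departing sulfide marginally more electron-rich than the attacking one. It expected an almost degenerate exchange. The forecaster concluded that both carbon-sulfur distances should stretch by a similar amount. The forecaster judged that C3-S9 should be marginally shorter than S5-C3, since S9 should be the slightly worse leaving group, but this runs the Hammond postulate backwards: a worse leaving group points to a later transition state, with the breaking bond the longer of the two. The forecaster concluded that the transition state would be central.

The height of the climb called for a second line of thought. The forecaster thought that partner B should be a good methylating agent, while the uncharged partner A should be a soft nucleophile. The forecaster assumed that the polar medium would stabilise the localised cation in the complex somewhat more than the delocalised transition state. It reasoned that the polar medium should also leave the complex weakly bound, so complexation should do little to lower the barrier. From these thoughts the forecaster inferred a figure for the barrier above the complex.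

Now for the calculation, and we take the geometry before anything else. Unless the sentence names something else, read every energy as free energy (harmonic, 1 M) at ωB97M-V/def2-TZVP on geometries from B3LYP-D3(BJ)/ma-def2-SVP (with p functions on hydrogen) in a conductor-like polarizable continuum model of acetonitrile and every barrier as measured from the complex of the two partners; the geometries were optimised in that medium too.

Begin with the bond that breaks. The path opens with C3-S9 at 1.81 Å at the reactant end of the path. At the saddle point the optimised structure has C3-S9 at 2.37 Å at the transition state, and the forecast of 2.32 Å for C3-S9 came out 0.05 Å too short, which counts as a hit.

Now the bond that forms. The path closes with S5-C3 at 1.81 Å at the product end of the path. The saddle point carries S5-C3 at 2.37 Å at the transition state. The forecast of 2.36 Å for S5-C3 came out 0.01 Å too short, which counts as a hit.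

What about the three atoms taking part? The optimised saddle point has an angle S5-C3-S9 of 179° at the transition state.

Before we go on, one definition: by bond order is meant the Wiberg bond order in the IAO basis, by charge the IAO charge, at B3LYP-D3(BJ)/ma-def2-SVP (with p functions on hydrogen). Watch the atoms one at a time. The attacking sulfur has a charge of 0.04 e on S5 at the reactant end of the path, then a charge of 0.34 e on S5 at the transition state. The departing sulfur shows a charge of 0.73 e on S9 at the reactant end of the path, then a charge of 0.31 e on S9 at the transition state. The carbon in transit shows a charge of -0.48 e on C3 at the reactant end of the path, then a charge of -0.34 e on C3 at the transition state.

How far have the two bonds come by that point? They stand at a bond order of 0.46 for S5-C3 and a bond order of 0.46 for C3-S9. S5-C3 has covered 46% of the way to its product bond order, while C3-S9 has covered 54% of the way to its product bond order. The two forming and breaking bonds have made 50% of their change in bond order on average, with a synchronicity of 0.92 at the transition state. The blind forecast that the transition state would be central holds: this is a central transition state.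

With the geometry in hand we can ask about energy. How do the two ends of the path compare? The calculation gives a -0.1 kcal/mol reaction energy between the minima at the two ends of the path, in free energy (harmonic, 1 M) at ωB97M-V/def2-TZVP//B3LYP-D3(BJ)/ma-def2-SVP (with p functions on hydrogen) in a conductor-like polarizable continuum model of acetonitrile.

What does it cost to bring the two partners into the shape of the saddle point? Partner A needs 0.2 kcal/mol of electronic energy to distort partner A into its transition-state shape at B3LYP-D3(BJ)/ma-def2-SVP (with p functions on hydrogen) in a conductor-like polarizable continuum model of acetonitrile. Partner B needs 30.9 kcal/mol of electronic energy to distort partner B into its transition-state shape at B3LYP-D3(BJ)/ma-def2-SVP (with p functions on hydrogen) in a conductor-like polarizable continuum model of acetonitrile. Once the two stand in that shape, the computed structure has an electronic interaction energy of -12.8 kcal/mol between the two distorted partners at the transition state at B3LYP-D3(BJ)/ma-def2-SVP (with p functions on hydrogen) in a conductor-like polarizable continuum model of acetonitrile.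

Last comes the height of the climb itself, the number you were waiting for. The barrier in free energy (harmonic, 1 M) above the complex of the two partners in a conductor-like polarizable continuum model of acetonitrile, always with the saddle point and the minima on both sides as optimised at B3LYP-D3(BJ)/ma-def2-SVP (with p functions on hydrogen), comes to 21.8 kcal/mol at B3LYP-D3(BJ)/ma-def2-SVP (with p functions on hydrogen), 26.7 kcal/mol at M06-2X/def2-TZVP, 24.6 kcal/mol at PBE0-D3(BJ)/def2-TZVP, 28.5 kcal/mol at ωB97X-D/def2-TZVP and 28.1 kcal/mol at ωB97M-V/def2-TZVP. The blind forecast of 22.0 kcal/mol for the barrier in free energy (harmonic, 1 M) above the complex of the two partners at ωB97M-V/def2-TZVP//B3LYP-D3(BJ)/ma-def2-SVP (with p functions on hydrogen) in a conductor-like polarizable continuum model of acetonitrile came out 6.1 kcal/mol too low.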